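A: Start from the ether as drawn, `Brc1ccc([C@@H:8]([O:4][CH:6]=[CH2:7])[CH:1]=[CH2:5])cc1`. C8 bears the bromophenyl ring, one hydrogen, the ether oxygen O4 and the vinyl group that begins at C1. O4 is also joined to C6, which is doubly bonded to the methylene end C7.

B: And the other methylene end is C5, doubly bonded to C1. Which bonds change?

A: C7-C5 forms. O4-C8 breaks. The whole step reads `Brc1ccc([C@@H:8]([O:4][CH:6]=[CH2:7])[CH:1]=[CH2:5])cc1>>Brc1ccc(/[CH:8]=[CH:1]\[CH2:5][CH2:7][CH:6]=[O:4])cc1`. The product is an aldehyde with a new double bond next to the aryl ring; O4-C6 also becomes a double bond, while C1-C5 and C6-C7 drop to single bonds.

B: Six reacting atoms, then, in a ring at the transition state. Where is the fork?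

A: The bonds are the same on all four paths. The ring of six can be a chair or a boat, and the alkene in the product can be Z, as in `O=CCC/C=C\c1ccc(Br)cc1`, or E, as in `O=CCC/C=C/c1ccc(Br)cc1`. That gives chair Z-alkene, boat Z-alkene, chair E-alkene and boat E-alkene.

B: What would one say from the structures alone?

A: The forecaster reasoned that the chairs should lie below the boats, since a chair would keep the two partial bonds staggered. It reasoned that an aryl group placed equatorially in the chair would give the E-alkene, and that the axial placement giving the Z-alkene should be penalised. For the boats the forecaster mistakenly thought that the correspondence would flip, though an outward aryl group gives the E-alkene in a boat just as in a chair. On that mistaken premise it expected an outward aryl group to give the Z-alkene, and it expected the E-alkene to need the inward position.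

B: Conventions before any energy.

A: For what comes next, the level is ωB97M-V/def2-TZVP//B3LYP-D3(BJ)/def2-SVP in the gas phase and the energies are given in electronic energy, unless something else is named; a barrier is counted from the reactant at its lowest located minimum. As to the ranking, the blind forecast that the barriers would rise in the order the chair E-alkene path, the chair Z-alkene path, the boat Z-alkene path and the boat E-alkene path does not hold: in rising order of the barrier in electronic energy above the reactant at its lowest located minimum at ωB97M-V/def2-TZVP//B3LYP-D3(BJ)/def2-SVP in the gas phase: the chair E-alkene path, 30.4 kcal/mol; the chair Z-alkene path, 31.9 kcal/mol; the boat E-alkene path, 35.2 kcal/mol; the boat Z-alkene path, 36.6 kcal/mol.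

B: And the two chairs against each other?

A: In the calculation, the barrier in electronic energy above the reactant at its lowest located minimum at ωB97M-V/def2-TZVP//B3LYP-D3(BJ)/def2-SVP in the gas phase of the chair Z-alkene path lies 1.5 kcal/mol above that of the chair E-alkene path. On that comparison, the chair E-alkene path is favoured over the chair Z-alkene path, of the paths computed.

B: The spread over all four?

A: The series shows a range of 6.2 kcal/mol between the lowest and the highest value of the barrier in electronic energy above the reactant at its lowest located minimum at ωB97M-V/def2-TZVP//B3LYP-D3(BJ)/def2-SVP in the gas phase in the series.

B: Now the geometry of the saddle points. How long is the breaking bond?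

A: The optimised structures place them thus, in rising order of the length of O4-C8 at the transition state: the chair E-alkene path, 1.95 Å, and the chair Z-alkene path, 1.95 Å, about the same; the boat Z-alkene path, 2.01 Å, and the boat E-alkene path, 2.02 Å, about the same.

B: And the forming bond?

A: Here, in rising order of the length of C7-C5 at the transition state: the chair Z-alkene path, 2.44 Å; the chair E-alkene path, 2.50 Å, and the boat Z-alkene path, 2.51 Å, about the same; the boat E-alkene path, 2.62 Å.

B: How far have the two bonds come?

A: One definition is needed: bond orders are Wiberg bond orders in the IAO basis, at B3LYP-D3(BJ)/def2-SVP. On the chair Z-alkene path, on average the two forming and breaking bonds stand at 42% of their change in bond order at the transition state of the chair Z-alkene path, and O4-C8 is further along than C7-C5 at the transition state of the chair Z-alkene path. On the chair E-alkene path, on average the two forming and breaking bonds stand at 40% of their change in bond order at the transition state of the chair E-alkene path, and O4-C8 is further along than C7-C5 at the transition state of the chair E-alkene path.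

B: The boats?

A: For these two, at the transition state of the boat Z-alkene path, C7-C5 is less advanced than O4-C8, and at the transition state of the boat E-alkene path, C7-C5 is less advanced than O4-C8. Over the whole set, the transition state is central in all four paths.

B: Does the O4-C8 distance at the transition state go along with the barrier?

A: Among the four paths, in every pair that differs in both, the lower barrier in electronic energy above the reactant at its lowest located minimum at ωB97M-V/def2-TZVP//B3LYP-D3(BJ)/def2-SVP in the gas phase goes with the shorter O4-C8 distance at the transition state; in two further pairs the barrier differs though that distance does not.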